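What sits on the reacting atoms, as drawn? The reaction is `CC(=O)[N-:2][N+:1](C)=[CH2:8].c1cncc([C:6]#[CH:7])c1>>CC(=O)[N:2]1[N:1](C)[CH2:8][C:6](c2cccnc2)=[CH:7]1`. On the left, N2 carries an acetyl group and a formal negative charge. Its neighbour N1 carries a methyl group and a formal positive charge, and a double bond joins N1 to the methylene end C8. In the second molecule, the triple bond C6-C7 has a pyridine ring on C6 and a hydrogen on C7.

The step drawn here, read from left to right, is a 1,3-dipolar cycloaddition of an azomethine imine to an alkyne.

The new bonds are C8-C6 and N2-C7, and the product has a five-membered ring. C8-N1 drops to a single bond and C6-C7 drops to a double bond.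

The saddle point and the minima on both sides were optimised at B3LYP-D3(BJ)/def2-SVP, and each other level here is a single point on those geometries. Two things have to be known. How high is the barrier at each level? And how far does each value lie from the value at the geometry's own level?

For the numbers that come next, energies are given in electronic energy at B3LYP-D3(BJ)/def2-SVP in the gas phase and a barrier is counted from the separated molecules, unless something else is named. The starting value is a 7.7 kcal/mol barrier in electronic energy above the separated molecules at B3LYP-D3(BJ)/def2-SVP in the gas phase. What comes with another basis set? One single point brings a 7.7 kcal/mol barrier in electronic energy above the separated molecules at B3LYP-D3(BJ)/6-31G(d)//B3LYP-D3(BJ)/def2-SVP in the gas phase, and a second brings an 11.4 kcal/mol barrier in electronic energy above the separated molecules at B3LYP-D3(BJ)/def2-TZVP//B3LYP-D3(BJ)/def2-SVP in the gas phase. And with another functional on the original basis set? That single point brings a 6.4 kcal/mol barrier in electronic energy above the separated molecules at PBE0-D3(BJ)/def2-SVP//B3LYP-D3(BJ)/def2-SVP in the gas phase. The last level differs in functional and basis set, and there the calculation arrives at a 13.0 kcal/mol barrier in electronic energy above the separated molecules at ωB97M-V/def2-TZVP//B3LYP-D3(BJ)/def2-SVP in the gas phase.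

What about the two ends of the path? The starting value here is a reaction energy that comes to -66.4 kcal/mol in electronic energy between the separate, relaxed molecules of the two sides at B3LYP-D3(BJ)/def2-SVP in the gas phase. The two single points with other basis sets bring a reaction energy that comes to -66.1 kcal/mol in electronic energy between the separate, relaxed molecules of the two sides at B3LYP-D3(BJ)/6-31G(d)//B3LYP-D3(BJ)/def2-SVP in the gas phase and a reaction energy that comes to -57.9 kcal/mol in electronic energy between the separate, relaxed molecules of the two sides at B3LYP-D3(BJ)/def2-TZVP//B3LYP-D3(BJ)/def2-SVP in the gas phase. The single point with another functional brings a reaction energy that comes to -75.7 kcal/mol in electronic energy between the separate, relaxed molecules of the two sides at PBE0-D3(BJ)/def2-SVP//B3LYP-D3(BJ)/def2-SVP in the gas phase. The last level brings a reaction energy that comes to -64.1 kcal/mol in electronic energy between the separate, relaxed molecules of the two sides at ωB97M-V/def2-TZVP//B3LYP-D3(BJ)/def2-SVP in the gas phase.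

How large is each shift in the barrier? Take the levels in the same order. For the first basis set, from B3LYP-D3(BJ)/def2-SVP to B3LYP-D3(BJ)/6-31G(d)//B3LYP-D3(BJ)/def2-SVP the barrier, counted from the separated molecules, moves by 0.0 kcal/mol: the two values count as about the same; both barriers are in electronic energy in the gas phase. For the second, with B3LYP-D3(BJ)/def2-SVP as the reference, B3LYP-D3(BJ)/def2-TZVP//B3LYP-D3(BJ)/def2-SVP gives a barrier, counted from the separated molecules, that is 3.7 kcal/mol higher, in electronic energy in the gas phase. Turning to the other functional, with B3LYP-D3(BJ)/def2-SVP as the reference, PBE0-D3(BJ)/def2-SVP//B3LYP-D3(BJ)/def2-SVP gives a barrier, counted from the separated molecules, that is 1.3 kcal/mol lower, in electronic energy in the gas phase. For the last level, with B3LYP-D3(BJ)/def2-SVP as the reference, ωB97M-V/def2-TZVP//B3LYP-D3(BJ)/def2-SVP gives a barrier, counted from the separated molecules, that is 5.3 kcal/mol higher, in electronic energy in the gas phase.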